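The ring of atoms in which the bonds change has five members at the saddle point, and each of them carries a label in the reaction as drawn: `C[CH:3]=[N+:7]=[N-:1].C1[CH:8]=[CH:9]1>>C[C@@H:3]1[N:7]=[N:1][C@H:9]2C[C@@H:8]12`. As drawn, from left to right, this step is a 1,3-dipolar cycloaddition of a diazo compound to an alkene. Three of those atoms, C3, N7 and N1, belong to the diazo compound `C[CH:3]=[N+:7]=[N-:1]`, and the other two, C8 and C9, belong to the alkene `C1[CH:8]=[CH:9]1`.

The diazo compound is an open chain of four heavy atoms. C3, its carbon end, bears a methyl group and one hydrogen and is doubly bonded to N7. N7 bears a formal positive charge and is doubly bonded in turn to the terminal atom N1, which bears a formal negative charge and carries no substituent.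

The alkene is a ring of three carbon atoms. C8 and C9 are joined by the double bond and each bears one hydrogen, while the third ring atom is an unlabelled methylene carbon bonded to both. Hydrogen is the sole substituent on C8 and on C9. Next to the reacting atoms, then, stand two carbon groups: the methyl group on C3 and the methylene group shared by C8 and C9.

Two bonds form between the partners. C3-C8 joins the methyl-bearing carbon of the diazo compound to one alkene carbon, and N1-C9 joins the terminal nitrogen to the other. C3-N7 drops to a single bond, and C8-C9 drops to a single bond. N7-N1 is drawn as a double bond on both sides of the arrow. No bond is drawn as breaking, and every atom of the two partners stays in the product `C[C@@H:3]1[N:7]=[N:1][C@H:9]2C[C@@H:8]12`.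

In that product C3 is bonded to its methyl group, its hydrogen, N7 and C8. C8 and C9 each keep their hydrogen and their bond to the methylene carbon, so the ring of three carbon atoms remains. The drawn product is bicyclic: C8-C9 is shared with a second ring that runs through C3, N7 and N1. The formal charges of the diazo unit are gone from the drawing, and C3, C8 and C9 are stereocentres, each drawn with a defined configuration.

A bond's progress is the share made of its change in Wiberg bond order from end to end of the path; the energies, electronic, in the gas phase, at B3LYP-D3(BJ)/def2-SVP, count from the complex of the two partners. The barrier comes to 8.6 kcal/mol, the reaction energy to -58.1 kcal/mol. At the saddle point C3-C8 measures 2.29 Å (bond order 0.28) and N1-C9 measures 2.44 Å (bond order 0.21). There the two forming bonds have come 23% of their way on the mean; in its class, 657 steps computed alike, the median is 34% and eight of ten lie between 27% and 39%: this step lies under the lower end of that span. Cut in two at their median reaction energy, -23.3 kcal/mol, these steps part so: the more downhill half has its saddle points at a median of 32%, the other half at 37%: in this class the bonds have come less far at the saddle points of the more downhill steps; this step is of the more downhill half. Its class beside two others computed alike, in the order of their median reaction energies; each gives that median and the median of how far the bonds have come at the saddle points: a retro-Diels-Alder loss of dinitrogen from the bicyclic adduct of an azine and an alkene, 196 steps: -35.2 kcal/mol, 39%; this step's class, 657 steps: -23.3 kcal/mol, 34%; a Nazarov cyclisation, 34 steps: -2.8 kcal/mol, 45%. Eight of ten or more of the steps of this step's class keep within 7 points of its median; allow for as much on a next step of the class; less far the more downhill that next step is. For steps of this kind the more reliable ωB97M-V/def2-TZVP puts the reaction energy about 8 kcal/mol lower than B3LYP-D3(BJ)/def2-SVP does, which would make it about -66 kcal/mol for this step. At ωB97M-V/def2-TZVP the median reaction energy for this step's class would be about -31 kcal/mol in place of -23.3 kcal/mol.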